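What is the barrier of the step below, and how far does its quoted value depend on the level of theory and the solvent? The step as drawn is `COC(=O)[c:7]1o[cH:2][cH:1][cH:5]1.COC(OC)[CH:8]=[O:4]>>COC(=O)[C@@:7]12O[C@@H:2]([CH:1]=[CH:5]1)[O:4][C@@H:8]2C(OC)OC`. In the first molecule a five-membered ring holds one oxygen, and C7 and C2 are the two ring carbons bonded to that oxygen. C7 carries the ester group, while C2 carries a hydrogen. C5 stands next to C7, and C1 stands next to C2. In the second molecule C8 is the aldehyde carbon and O4 is its oxygen, and C8 carries the dimethoxymethyl group. Two bonds form: C7-C8 and C2-O4. C8-O4 drops to a single bond, C7-C5 and C1-C2 drop to single bonds, and C5-C1 rises to a double bond. The ring oxygen then bridges C7 and C2.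

As drawn, from left to right, this step is a hetero-Diels-Alder reaction of a diene with a heterodienophile.

From the structures one would expect the forward step to be hard. The forecaster reasoned that the ring would have to pay for a lost stabilization. To the forecaster the carbonyl was a poor partner with a strong pi bond to give up. It expected no help from the ester group on C7. The barrier should stand above that of a carbon-only case. The two new sigma bonds should only just outweigh those losses, so the reaction should end slightly downhill.

For the energies, what follows is electronic energy at ωB97M-V/def2-TZVP on geometries from B3LYP-D3(BJ)/def2-SVP in the gas phase, with each barrier counted from the separated molecules, wherever nothing else is named. The saddle point gives a barrier that comes to 19.6 kcal/mol in electronic energy above the separated molecules at ωB97M-V/def2-TZVP//B3LYP-D3(BJ)/def2-SVP in the gas phase. The blind forecast of 27.0 kcal/mol for the barrier in electronic energy above the separated molecules at ωB97M-V/def2-TZVP//B3LYP-D3(BJ)/def2-SVP in the gas phase turned out 7.4 kcal/mol too high.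

The same saddle point can carry other numbers. Level after level on the same structures (the saddle point and the minima on both sides, from B3LYP-D3(BJ)/def2-SVP), the barrier in electronic energy above the separated molecules in the gas phase reads 18.4 kcal/mol at B3LYP-D3(BJ)/def2-SVP, 16.7 kcal/mol at M06-2X/6-31G(d), 21.0 kcal/mol at M06-2X/def2-TZVP, 24.2 kcal/mol at ωB97X-D/def2-TZVP and 19.6 kcal/mol at ωB97M-V/def2-TZVP. Three shifts against the geometry's own level spell this out. Set against B3LYP-D3(BJ)/def2-SVP, M06-2X/6-31G(d)//B3LYP-D3(BJ)/def2-SVP lowers the barrier, counted from the separated molecules, by 1.7 kcal/mol; both barriers are in electronic energy in the gas phase. Next, set against B3LYP-D3(BJ)/def2-SVP, M06-2X/def2-TZVP//B3LYP-D3(BJ)/def2-SVP raises the barrier, counted from the separated molecules, by 2.6 kcal/mol; both barriers are in electronic energy in the gas phase. Then, set against B3LYP-D3(BJ)/def2-SVP, ωB97X-D/def2-TZVP//B3LYP-D3(BJ)/def2-SVP raises the barrier, counted from the separated molecules, by 5.8 kcal/mol; both barriers are in electronic energy in the gas phase.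

Solvent comes next. The barrier, counted from the separated molecules, moves by 0.9 kcal/mol on the way from the gas phase into a conductor-like polarizable continuum model of acetonitrile, at B3LYP-D3(BJ)/def2-SVP, in electronic energy: the two values count as about the same. Next, the barrier, counted from the separated molecules, moves by 0.6 kcal/mol on the way from the gas phase into the SMD (solvation model based on density) continuum model of acetonitrile, at B3LYP-D3(BJ)/def2-SVP, in electronic energy: the two values count as about the same. The other solvent follows: the barrier, counted from the separated molecules, moves by 0.5 kcal/mol on the way from the gas phase into a conductor-like polarizable continuum model of toluene, at B3LYP-D3(BJ)/def2-SVP, in electronic energy: the two values count as about the same. Then, the barrier, counted from the separated molecules, moves by 0.9 kcal/mol on the way from the gas phase into the SMD (solvation model based on density) continuum model of toluene, at B3LYP-D3(BJ)/def2-SVP, in electronic energy: the two values count as about the same.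

Where the step leads comes last. The path ends with a reaction energy that comes to 5.8 kcal/mol in electronic energy between the minima at the two ends of the path at ωB97M-V/def2-TZVP//B3LYP-D3(BJ)/def2-SVP in the gas phase. The path also shows a reaction energy that comes to 13.3 kcal/mol in electronic energy between the minima at the two ends of the path at B3LYP-D3(BJ)/def2-SVP in the gas phase. The step has a reaction energy that comes to -1.3 kcal/mol in electronic energy between the separate, relaxed molecules of the two sides at ωB97M-V/def2-TZVP//B3LYP-D3(BJ)/def2-SVP in the gas phase. The blind forecast of -6.0 kcal/mol for the reaction energy in electronic energy between the separate, relaxed molecules of the two sides at ωB97M-V/def2-TZVP//B3LYP-D3(BJ)/def2-SVP in the gas phase turned out 4.7 kcal/mol too low.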